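At the reactant end two molecules lie side by side, with every bond still as drawn. One is `CC[C:7]#[N+:3][O-:4]`, in which an ethyl group sits on C7, C7 is triply bonded to N3, and N3 carries a formal positive charge next to the negatively charged O4. The other is `CN(C)/[CH:8]=[CH:1]/C#N`, an alkene whose C8 bears the dimethylamino group and whose C1 bears the cyano group.

What has to change to reach `CC[C:7]1=[N:3][O:4][C@H:1](C#N)[C@H:8]1N(C)C`? The product holds a ring made of C7, N3, O4, C1 and C8. C7-C8 forms and O4-C1 forms. C7-N3 drops to a double bond, and C8-C1 drops to a single bond. The formal charges on N3 and O4 are gone in the product. The reacting atoms form a ring of five atoms at the transition state.

Four questions are open. How many stages does the path have? Where on it does the transition state lie? Which of the two new bonds has come further there? How high is the climb?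

Some conventions are needed for what comes next: bond orders are Wiberg bond orders in the IAO basis and charges are IAO charges. As for energies, what follows is electronic energy at B3LYP-D3(BJ)/def2-SVP in the gas phase wherever nothing else is named, with each barrier counted from the complex of the two partners.

On the number of stages, the path has a single stage.

Now the walk along the path can start, and the things to watch are the two gaps, from C7 to C8 and from O4 to C1. In the calculation, 23% into the stretch of the path in which the bonds change, the electronic energy at B3LYP-D3(BJ)/def2-SVP in the gas phase stands at 25.8 kcal/mol above the complex of the two partners; C7-C8 is 2.23 Å long (bond order 0.20), O4-C1 is 2.41 Å long (0.12).

Where does the top of the path come? According to the computed path, the transition state comes at 38% of the stretch of the path in which the bonds change. In terms of the bonds, judged by how far the bond changes have come, the transition state is early.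

Which of the two contacts has gone further at that top? There, C7-C8 is further along than O4-C1 at the transition state.

How high is that top? The path itself has a barrier in electronic energy above the complex of the two partners at B3LYP-D3(BJ)/def2-SVP in the gas phase that comes to 28.3 kcal/mol. A second energy evaluation on the same geometries yields a barrier in electronic energy above the complex of the two partners at ωB97M-V/def2-TZVP//B3LYP-D3(BJ)/def2-SVP in the gas phase that comes to 30.7 kcal/mol.

Beyond the top, each new bond has a midpoint of its own change. On the carbon-carbon side, C7-C8 reaches half of its change at 43% of the stretch of the path in which the bonds change. On the oxygen side, O4-C1 reaches half of its change at 59% of that stretch.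

What does the five-membered ring look like on the product side of both midpoints? The same two distances are again the place to look, with the energy alongside them. At that stage, 74% into the stretch of the path in which the bonds change, the electronic energy at B3LYP-D3(BJ)/def2-SVP in the gas phase stands at 11.1 kcal/mol above the complex of the two partners; C7-C8 is 1.62 Å long (bond order 0.86), O4-C1 is 1.92 Å long (0.63).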